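The forecaster's first thought went to the allyl ether in the reaction as drawn, `Fc1ccc(-[c:3]2[cH:9]cc[c:7]([O:8][CH2:10][CH:4]=[CH2:2])[cH:5]2)cc1>>Fc1ccc([C:3]2=[CH:9]C=C[C:7](=[O:8])[C@@H:5]2[CH2:2][CH:4]=[CH2:10])cc1`. As drawn, from left to right, this step is a Claisen-type [3,3]-sigmatropic rearrangement of an allyl vinyl or allyl aryl ether, sulfide or amine. In the reactant, O8 joins the ring carbon C7 to the allyl chain of C10, C4 and C2. The ring carbon C5 lies between C7 and C3, and C3 carries the fluorophenyl group. In the step, O8-C10 breaks and C5-C2 forms. Along the chain, C10-C4 rises to a double bond and C4-C2 drops to a single bond. C7-O8 rises to a double bond, and the ring becomes a cyclohexadienone: C5-C7 and C3-C5 drop to single bonds, while C9-C3 rises to a double bond.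

The forecaster reasoned that the allyl chain would reach C5 through a six-membered cyclic array in one concerted move. It expected the loss of the aromatic ring to weigh against the gain of the carbonyl group. It also expected a mild penalty from the flanking fluorophenyl group. The forecaster judged that these terms would keep the barrier near that of a plain allyl aryl ether. The forecaster reasoned that the loss of the aromatic ring would leave O8-C10 stretched beyond a normal single bond at the saddle point, and it expected C5-C2 to be still long. The forecaster judged that neither bond would strongly dominate, and it concluded that the transition state would be central.

Now the calculation: what follows is electronic energy at B3LYP-D3(BJ)/def2-TZVP on geometries from B3LYP-D3(BJ)/def2-SVP in the gas phase wherever nothing else is named, with each barrier counted from the reactant at its lowest located minimum. The step as drawn comes with a reaction energy of 8.1 kcal/mol in electronic energy between the separate, relaxed molecules of the two sides at B3LYP-D3(BJ)/def2-TZVP//B3LYP-D3(BJ)/def2-SVP in the gas phase. Two continuum treatments of the surroundings come next. Going from the gas phase to a conductor-like polarizable continuum model of acetonitrile at B3LYP-D3(BJ)/def2-SVP, in electronic energy, lowers the barrier, counted from the reactant at its lowest located minimum, by 1.6 kcal/mol. Going from the gas phase to the SMD (solvation model based on density) continuum model of acetonitrile at B3LYP-D3(BJ)/def2-SVP, in electronic energy, moves the barrier, counted from the reactant at its lowest located minimum, by 0.9 kcal/mol, which counts as about the same. For the height of the barrier across the methods, with the saddle point and the minima on both sides kept as optimised at B3LYP-D3(BJ)/def2-SVP, the barrier in electronic energy above the reactant at its lowest located minimum in the gas phase comes to 33.4 kcal/mol at B3LYP-D3(BJ)/def2-SVP, 31.4 kcal/mol at B3LYP-D3(BJ)/6-31G(d), 36.5 kcal/mol at PBE0-D3(BJ)/def2-SVP, 39.4 kcal/mol at ωB97X-D/def2-TZVP and 31.3 kcal/mol at B3LYP-D3(BJ)/def2-TZVP. The blind forecast of 33.0 kcal/mol for the barrier in electronic energy above the reactant at its lowest located minimum at B3LYP-D3(BJ)/def2-TZVP//B3LYP-D3(BJ)/def2-SVP in the gas phase was 1.7 kcal/mol too high, which counts as a hit.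

The saddle point that caps this climb has a single imaginary frequency of 382i cm-1. Along the path the bonds change in one stage. The new carbon-carbon bond is traced back from the product, with C5-C2 measuring 1.57 Å at the product end of the path, and the saddle point has C5-C2 measuring 2.20 Å at the transition state. The forecast of 2.25 Å for C5-C2 was 0.05 Å too long, which counts as a hit. The carbon-oxygen bond begins with O8-C10 measuring 1.42 Å at the reactant end of the path, and the saddle point has O8-C10 measuring 2.11 Å at the transition state. The forecast of 1.95 Å for O8-C10 was 0.16 Å too short.

Distances alone leave the electronic reorganisation open. Here by bond order is meant the Wiberg bond order in the IAO basis, by charge the IAO charge, at B3LYP-D3(BJ)/def2-SVP. The saddle point carries a bond order of 0.37 for C5-C2 at the transition state and a bond order of 0.30 for O8-C10. Around these two bonds the calculation has a bond order of 1.43 for C7-O8, a bond order of 1.51 for C10-C4 and a bond order of 1.43 for C4-C2. The oxygen atom carries -0.33 e on O8 at the reactant end of the path, then -0.45 e on O8 at the transition state. The allyl end that leaves it carries -0.04 e on C10 at the reactant end of the path, then -0.15 e on C10 at the transition state.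

Measured against the whole path, C5-C2 stands at 40% of its change in bond order, and O8-C10 stands at 68% of its change in bond order. At the transition state, C5-C2 is less advanced than O8-C10. On average the two forming and breaking bonds stand at 54% of their change in bond order at the transition state. On the position of the saddle point along the path, the blind forecast that the transition state would be central holds: the saddle point is central.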